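`C[C:6]1=[CH:4][C@@H:7](c2ccncc2)[O:3]1>>C[C:6](/[CH:4]=[CH:7]/c1ccncc1)=[O:3]`

`C[C:6]1=[CH:4][C@H:7](c2ncco2)[O:3]1>>C[C:6](/[CH:4]=[CH:7]/c1ncco1)=[O:3]`

Taken from left to right as drawn, the one reaction is a four-electron ring opening of a 2H-oxete and so is the other.

Both reactions share one reacting core, with the same labelled atoms and the same bond changes. On the left-hand side, each molecule holds a four-membered ring of one oxygen and three carbon atoms. That ring runs from O3 through C6, C4 and C7 back to O3, with a double bond between C6 and C4 and a methyl group on C6. On the right-hand side this ring is gone, and an open chain runs from the methyl group through C6, which bears O3 as a carbonyl oxygen, to C4 and C7. The O3-C7 bond breaks. The O3-C6 bond rises to a double bond, the C4-C7 bond rises to a double bond, and the C6-C4 bond drops to a single bond. The one group changed is the substituent on C7. The 4-pyridyl member carries a pyridine ring there, joined through the carbon opposite the ring nitrogen. The oxazol-2-yl member carries an oxazole ring, joined through the carbon between the ring oxygen and the ring nitrogen. On each side the group sits directly on C7, an atom whose bonds change: a ring atom bonded to O3 on the left-hand side, and an end of the C4-C7 double bond on the right-hand side.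

One definition serves both members: right-hand side less left-hand side, taken between the reactant and the product, each at its lowest located minimum; the four reaction energies are electronic energies, computed at B3LYP-D3(BJ)/def2-SVP; reaction energies are ranked with their signs, the more negative being the lower, and not ranked at 1.0 kcal/mol or less apart; in the solvent model no structure is relaxed again: reactants and products stand as optimised in the gas phase. The reaction energies in the gas phase are -30.8 kcal/mol (the 4-pyridyl member) and -33.5 kcal/mol (the oxazol-2-yl member), so that the oxazol-2-yl member lies 2.7 kcal/mol lower. The 4-pyridyl member has a reaction energy of -32.6 kcal/mol in a conductor-like polarizable continuum model of acetonitrile, the oxazol-2-yl member one of -34.4 kcal/mol; the oxazol-2-yl member's reaction energy is the lower of the two, by 1.8 kcal/mol. Subtracting the 4-pyridyl member's reaction energy from the oxazol-2-yl member's gives the energy of a formal exchange: the oxazol-2-yl member's reaction forwards, the 4-pyridyl member's backwards. The shifts from the gas phase to the conductor-like model of acetonitrile are -1.8 kcal/mol (the 4-pyridyl member) and -0.9 kcal/mol (the oxazol-2-yl member); the difference between the two changes by 0.9 kcal/mol, from -2.7 kcal/mol to -1.8 kcal/mol. In this class, where 368 pairs of 264 reactions are counted, a pair's difference changes by a median of 0.6 kcal/mol, against 1.0 kcal/mol for a reaction energy alone, both as sizes; in eight pairs out of ten the change is 1.1 kcal/mol or less; a lower member can be named in the gas phase in 303 pairs: in the conductor-like model of acetonitrile the same member is lower in 289, the other in none, and the call is too close in 14; this pair was itself counted. On a further pair from this class, the difference in the gas phase is kept as the estimate in the conductor-like model of acetonitrile, with 1.1 kcal/mol either way covering eight cases out of ten; the ranking is kept in 289 of 303 ranked pairs; single reaction energies are shifted more, but less than twice as much: 1.0 kcal/mol against 0.6 kcal/mol in the median; what is measured is the change of medium, not the error of the continuum model. This pair: a change of 0.9 kcal/mol in the difference, within the 1.1 kcal/mol that covers eight pairs in ten; in the gas phase as in the conductor-like model of acetonitrile, the lower reaction energy belongs to the oxazol-2-yl member.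

How often such an estimate holds was counted on some computed cases of the class; for further cases it may hold less often.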